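Before any number, what do the drawings themselves say? In `C[C:2]#[N+:7][CH2-:1]` the methylene end C1 has two hydrogens and the formal minus charge, and it is bonded to N7, which has the formal plus charge. N7 is bonded in turn to C2, and C2 carries a methyl group. In `FC(F)[C:9]1=[CH:6]CCC1` a ring of five carbons holds one double bond, C9-C6. C9 bears the difluoromethyl group and C6 bears a hydrogen.

So the two carbons C1 and C2 must each find a partner on that double bond, and two pairings exist. In one of them C2-C9 and C1-C6 form: `C[C:2]#[N+:7][CH2-:1].FC(F)[C:9]1=[CH:6]CCC1>>C[C:2]1=[N:7][CH2:1][C@H:6]2CCC[C@@:9]12C(F)F`. This is the difluoromethyl-bearing carbon at substituted carbon path. In the other, C2-C6 and C1-C9 form: `C[C:2]#[N+:7][CH2-:1].FC(F)[C:9]1=[CH:6]CCC1>>C[C:2]1=[N:7][CH2:1][C@:9]2(C(F)F)CCC[C@H:6]12`. This is the difluoromethyl-bearing carbon at unsubstituted carbon path. Either way the ring double bond drops to a single bond, and the carbon-nitrogen triple bond of the drawing ends up as a double bond.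

What might one expect from the structures alone? The forecaster reasoned that C1 would be the nucleophilic end of the molecule and that C2 would be the less nucleophilic one, but was probably mistaken, since in a simple nitrile ylide the nitrile carbon, here C2, is usually the more nucleophilic end. It reasoned that the two fluorines would polarise the double bond and that C6 would then be the more electrophilic carbon. The forecaster judged that C9 would be the poorer site for attack, since it would be the less electrophilic carbon and would become quaternary. From these premises the forecaster argued that C1 on C9 and C2 on C6 would each carry a penalty. The forecaster expected that the difluoromethyl-bearing carbon at substituted carbon path would have the lower barrier.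

What follows is electronic energy at ωB97M-V/def2-TZVP on geometries from B3LYP-D3(BJ)/def2-SVP in the gas phase, with each barrier counted from the separated molecules, wherever nothing else is named. The blind forecast that the difluoromethyl-bearing carbon at substituted carbon path would have the lower barrier does not hold: the barrier in electronic energy above the separated molecules at ωB97M-V/def2-TZVP//B3LYP-D3(BJ)/def2-SVP in the gas phase on the difluoromethyl-bearing carbon at unsubstituted carbon path, 4.6 kcal/mol, and that on the difluoromethyl-bearing carbon at substituted carbon path, 4.0 kcal/mol, are about the same.

A sceptic still wants to see the two saddle points themselves. How far has each new bond come there? By bond order is meant the Wiberg bond order in the IAO basis, by charge the IAO charge, at B3LYP-D3(BJ)/def2-SVP. Take the pair C2-C9 and C1-C6: C2-C9 has made 20% of its change in bond order at the transition state of the difluoromethyl-bearing carbon at substituted carbon path, and C1-C6 has made 22% of its change in bond order. Does one of these two bonds run ahead of the other? C1-C6 and C2-C9 are about equally far along at the transition state of the difluoromethyl-bearing carbon at substituted carbon path. Now the rival pair: C2-C6 has made 23% of its change in bond order at the transition state of the difluoromethyl-bearing carbon at unsubstituted carbon path, and C1-C9 has made 20% of its change in bond order. The same question applies here. At the transition state of the difluoromethyl-bearing carbon at unsubstituted carbon path, C2-C6 and C1-C9 are about equally far along. Where, then, do these saddle points stand between the starting molecules and the products? The transition state is early in both paths.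

What do the atoms carry at these points? The charge on C2 at the transition state of the difluoromethyl-bearing carbon at unsubstituted carbon path, 0.05 e, and that at the transition state of the difluoromethyl-bearing carbon at substituted carbon path, 0.06 e, are about the same. The methylene end C1 has -0.27 e on C1 at the transition state of the difluoromethyl-bearing carbon at substituted carbon path, set beside -0.25 e on C1 at the transition state of the difluoromethyl-bearing carbon at unsubstituted carbon path. On the ring, the calculation has -0.06 e on C9 at the transition state of the difluoromethyl-bearing carbon at substituted carbon path and -0.16 e on C6. The rival path has -0.14 e on C6 at the transition state of the difluoromethyl-bearing carbon at unsubstituted carbon path and -0.08 e on C9.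

How far apart, in plain figures, are the two barriers? The barrier in electronic energy above the separated molecules at ωB97M-V/def2-TZVP//B3LYP-D3(BJ)/def2-SVP in the gas phase of the difluoromethyl-bearing carbon at substituted carbon path and that of the difluoromethyl-bearing carbon at unsubstituted carbon path lie 0.6 kcal/mol apart, which counts as about the same. Can a choice between the paths be made from that gap? The difluoromethyl-bearing carbon at substituted carbon path and the difluoromethyl-bearing carbon at unsubstituted carbon path lie too close to name a winner.

What of the far end of each path, the products `CC1=NC[C@H]2CCC[C@@]12C(F)F` and `CC1=NC[C@]2(C(F)F)CCC[C@H]12`? The reaction energy in electronic energy between the separate, relaxed molecules of the two sides at ωB97M-V/def2-TZVP//B3LYP-D3(BJ)/def2-SVP in the gas phase on the difluoromethyl-bearing carbon at substituted carbon path, -79.6 kcal/mol, is higher than that on the difluoromethyl-bearing carbon at unsubstituted carbon path, -80.7 kcal/mol.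

One check remains: what does the level used for the geometries give for the barriers? The barrier in electronic energy above the separated molecules at B3LYP-D3(BJ)/def2-SVP in the gas phase on the difluoromethyl-bearing carbon at unsubstituted carbon path, 0.9 kcal/mol, and that on the difluoromethyl-bearing carbon at substituted carbon path, 0.1 kcal/mol, are about the same.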